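`CS(=O)(=O)[C:2]([CH:4]=[CH2:1])=[CH2:7].c1coc(C[CH:8]=[O:5])n1`

The methylsulfonyl group sits on C2 of the diene `[CH2:1]=[CH:4][C:2](=[CH2:7])S(C)(=O)=O`, and C2 is bonded to both C7 and C4. C7 is a methylene end, C4 carries the vinyl end C1, and neither end bears any group of its own. The partner is an aldehyde, here the one of the oxazol-2-yl member: `[O:5]=[CH:8]Cc1ncco1`. Its carbonyl carbon C8 bears one hydrogen and a methylene carbon, and its oxygen O5 bears nothing else.

What happens to these atoms? Drawn with labels on the reacting atoms, the step is `CS(=O)(=O)[C:2]([CH:4]=[CH2:1])=[CH2:7].c1coc(C[CH:8]=[O:5])n1>>CS(=O)(=O)[C:2]1=[CH:4][CH2:1][O:5][C@@H:8](Cc2ncco2)[CH2:7]1`. Two bonds form, C7-C8 and C1-O5, and the reacting atoms make a ring of six atoms at the transition state. C8-O5 drops to a single bond. C7-C2 and C4-C1 each drop to a single bond, and C2-C4 rises to a double bond. The methylsulfonyl group ends up on a ring double bond in the product `CS(=O)(=O)C1=CCO[C@@H](Cc2ncco2)C1`.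

What differs between the members? The diene is the same in all four, and so is the methylene carbon on C8. The group on that methylene carbon is what varies. In `[O:5]=[CH:8]CF`, the fluoro member, the group is a single fluorine. In `[O:5]=[CH:8]CC(F)F`, the difluoromethyl member, it is a carbon that bears two fluorines. Fluorine stands on the carbon next to C8 in the first and on the carbon beyond it in the second. The oxazol-2-yl member and `O=CCc1ccco1`, the 2-furyl member, each carry a five-membered ring on that methylene carbon, attached through a ring carbon next to the ring oxygen. The oxazol-2-yl ring has a nitrogen on the other side of that carbon, where the 2-furyl ring has a carbon. The aldehydes thus fall into two pairs, one with fluorine and one with a ring.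

What should these groups do to the barrier? The forecaster argued that the carbonyl would react mainly by accepting electron density at C8. It reasoned that a pull of density away from C8 would lower the barrier. It thought that added size near the forming bonds would raise it. The forecaster expected that the fluoro member would have the lowest barrier, with the strongest pull on the carbonyl at almost no cost in size. It expected that the difluoromethyl member would come second, with its pull diluted by the extra bond. It thought that the oxazol-2-yl member would come third, with a ring that would withdraw somewhat yet add size. The forecaster expected that the 2-furyl member would have the highest barrier, with a ring that would donate and the same added size.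

Now the energies. For all that comes, unless the sentence names something else, read every energy as electronic energy at ωB97M-V/def2-TZVP on geometries from B3LYP-D3(BJ)/def2-SVP in the gas phase and every barrier as measured from the separated molecules. The members are compared by their exo transition states, and the endo ones are left out. The blind forecast that the barriers would rise in the order the fluoro member, the difluoromethyl member, the oxazol-2-yl member and the 2-furyl member does not hold: in rising order of the barrier in electronic energy above the separated molecules at ωB97M-V/def2-TZVP//B3LYP-D3(BJ)/def2-SVP in the gas phase: the oxazol-2-yl member, 21.8 kcal/mol; the difluoromethyl member, 23.3 kcal/mol, and the fluoro member, 23.8 kcal/mol, and the 2-furyl member, 24.2 kcal/mol, about the same. Those values span a range of 2.4 kcal/mol between the lowest and the highest value of the barrier in electronic energy above the separated molecules at ωB97M-V/def2-TZVP//B3LYP-D3(BJ)/def2-SVP in the gas phase in the series.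

Which other quantity changes from member to member? Start with the energy of the whole step. In rising order of the reaction energy in electronic energy between the separate, relaxed molecules of the two sides at ωB97M-V/def2-TZVP//B3LYP-D3(BJ)/def2-SVP in the gas phase: the difluoromethyl member, -33.9 kcal/mol, and the fluoro member, -33.4 kcal/mol, and the oxazol-2-yl member, -33.4 kcal/mol, about the same; the 2-furyl member, -32.3 kcal/mol.

Next comes the transition state itself. By bond order is meant the Wiberg bond order in the IAO basis, by charge the IAO charge, at B3LYP-D3(BJ)/def2-SVP. How far have the forming bonds come in each member? On average the two forming bonds stand at 41% of their change in bond order at the transition state of the oxazol-2-yl member, and on average the two forming bonds stand at 40% of their change in bond order at the transition state of the fluoro member. For the remaining two, on average the two forming bonds stand at 42% of their change in bond order at the transition state of the 2-furyl member, and on average the two forming bonds stand at 41% of their change in bond order at the transition state of the difluoromethyl member. The transition state is central in all four members.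

Where do the same two bonds stand as lengths? The optimised structures have C7-C8 at 2.07 Å and C1-O5 at 2.02 Å at the transition state of the oxazol-2-yl member, and C7-C8 at 2.10 Å and C1-O5 at 2.02 Å at the transition state of the fluoro member. The same pair appears with C7-C8 at 2.11 Å and C1-O5 at 1.99 Å at the transition state of the 2-furyl member, and C7-C8 at 2.07 Å and C1-O5 at 2.02 Å at the transition state of the difluoromethyl member.

How evenly do the bonds change? The calculation has a synchronicity of 0.90 at the transition state of the oxazol-2-yl member and a synchronicity of 0.92 at the transition state of the fluoro member. Beside these stand a synchronicity of 0.95 at the transition state of the 2-furyl member and a synchronicity of 0.90 at the transition state of the difluoromethyl member.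

What charge does the carbonyl carbon carry in each member? Among the ring members stand C8 with a charge of 0.17 e at the transition state of the oxazol-2-yl member and C8 with a charge of 0.16 e at the transition state of the 2-furyl member. Among the fluorine members stand C8 with a charge of 0.15 e at the transition state of the fluoro member and C8 with a charge of 0.16 e at the transition state of the difluoromethyl member.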